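`C/[CH:5]=[CH:8]/COC/[CH:4]=[C:1](\C(F)(F)F)[CH:2]=[CH2:3]`

A: A trifluoromethyl group sits on C1, a methyl group on C5, and an ether tether links C4 to C8: `C/[CH:5]=[CH:8]/COC/[CH:4]=[C:1](\C(F)(F)F)[CH:2]=[CH2:3]>>C[C@@H:5]1[CH2:3][CH:2]=[C:1](C(F)(F)F)[C@@H:4]2COC[C@H:8]21`.

B: What exactly is the tether?

A: It runs from C4 through a methylene, the oxygen and a second methylene to C8. C3 is a methylene end, while C2, C4, C5 and C8 each carry one hydrogen.

B: Which bonds must change?

A: C3-C5 forms and C4-C8 forms. C3-C2 drops to a single bond, C1-C4 drops to a single bond, C5-C8 drops to a single bond, and C2-C1 rises to a double bond.

The step drawn here, read from left to right, is an intramolecular Diels-Alder reaction.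

The transition state on this path is trans.

B: What would one expect from the structures alone?

A: The forecaster reasoned that the trifluoromethyl group would make the diene a poor partner for an alkyl-substituted alkene. The forecaster expected the barrier of an unactivated pair, tempered somewhat by the short tether.

B: And the two new bonds?

A: The forecaster argued that the short tether would hold C4 and C8 close, so C4-C8 should change before C3-C5. The methyl group on C5 was thought to slow C3-C5. The forecaster expected both bonds to be partly formed at one saddle point, with no intermediate and no second stage. The transition state should be central because neither partner would be strongly polarised.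

B: On what footing does the calculation stand?

A: The level is B3LYP-D3(BJ)/def2-SVP in the gas phase and the energies are given in electronic energy, unless something else is named; a barrier is counted from the minimum at the reactant end of the path. By bond order is meant the Wiberg bond order in the IAO basis.

B: Where do C3-C5 and C4-C8 stand at the outset?

A: At 4% of the stretch of the path in which the bonds change the electronic energy at B3LYP-D3(BJ)/def2-SVP in the gas phase is 10.0 kcal/mol above the minimum at the reactant end of the path, with C3-C5 at 2.85 Å (bond order 0.05), C4-C8 at 2.54 Å (0.07).

B: How high is the barrier?

A: The calculation gives a 17.6 kcal/mol barrier in electronic energy above the minimum at the reactant end of the path at B3LYP-D3(BJ)/def2-SVP in the gas phase. Beside it stands a 22.3 kcal/mol barrier in electronic energy above the minimum at the reactant end of the path at ωB97M-V/def2-TZVP//B3LYP-D3(BJ)/def2-SVP in the gas phase. On the height, the blind forecast of 25.0 kcal/mol for the barrier in electronic energy above the minimum at the reactant end of the path at B3LYP-D3(BJ)/def2-SVP in the gas phase was 7.4 kcal/mol too high.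

B: Where does the transition state lie?

A: The transition state lies at 44% of the stretch of the path in which the bonds change. The blind forecast that the transition state would be central does not hold: judged by how far the bond changes have come, the transition state is early.

B: Do the bonds change together or one after the other?

A: C3-C5 reaches half of its change at 56% of the stretch of the path in which the bonds change, and C4-C8 reaches half of its change at 52% of that stretch. Concerning the sequence, the blind forecast that C4-C8 would change before C3-C5 along the path stays open: the calculation does not settle it. The forecast that the path would run in one stage holds: along the path the bonds change in one stage.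

B: What of C3-C5 and C4-C8 further on?

A: At 76% of the stretch of the path in which the bonds change the electronic energy at B3LYP-D3(BJ)/def2-SVP in the gas phase is 1.4 kcal/mol below the minimum at the reactant end of the path, with C3-C5 at 2.02 Å (bond order 0.77), C4-C8 at 1.78 Å (0.81). At 76% of that stretch the path is not yet at its end: the energy there lies 38.6 kcal/mol above the minimum at the product end of the path. The step has a reaction energy in electronic energy between the minima at the two ends of the path at B3LYP-D3(BJ)/def2-SVP in the gas phase that comes to -40.0 kcal/mol.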